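Start with what sits on the reacting atoms in `Brc1ccc([C:2]([CH:6]=[C:3]=[O:4])=[O:9])cc1.C[C:10]#[CH:7]>>C[c:10]1[o:9][c:2](-c2ccc(Br)cc2)[cH:6][c:3](=[O:4])[cH:7]1`. As drawn, from left to right, this step is a [4+2] cycloaddition of an alpha-oxoketene with an alkyne to a 4H-pyran-4-one.

The alpha-oxoketene `[O:4]=[C:3]=[CH:6][C:2](=[O:9])c1ccc(Br)cc1` carries a para-bromophenyl group on its ketone carbon C2, and C2 holds the ketone oxygen O9 by a double bond. Next to C2 stands C6, which bears one hydrogen and is doubly bonded to the ketene carbon C3. C3 in turn holds the ketene oxygen O4 by a double bond. The chain O9, C2, C6, C3 therefore runs through four atoms of this molecule, and its two ends, O9 and C3, are the atoms that gain a new partner.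

The alkyne `[CH:7]#[C:10]C` is propyne. Its triple bond runs between C10, which bears a methyl group, and C7, which bears a hydrogen. As drawn, O9 goes to the methyl-bearing end and C3 goes to the hydrogen-bearing end.

Two bonds form: O9-C10 and C3-C7. Within the oxoketene chain, O9-C2 drops to a single bond, C6-C3 drops to a single bond, and C2-C6 rises to a double bond. In the alkyne, C10-C7 drops from a triple to a double bond.

In the product `C[c:10]1[cH:7][c:3](=[O:4])[cH:6][c:2](-c2ccc(Br)cc2)[o:9]1`, these changes close a six-membered ring that contains one oxygen. O9 is now the ring oxygen, flanked by C2 with its para-bromophenyl group and C10 with its methyl group. C3 is a ring carbonyl carbon with O4 on it, flanked by C6 and C7, which bear one hydrogen each.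

The geometries come from B3LYP-D3(BJ)/def2-SVP; the barriers, electronic energies in the gas phase, count from the separated molecules. At B3LYP/def2-SVP this step's barrier is 17.4 kcal/mol, at B3LYP-D3(BJ)/def2-SVP 12.0 kcal/mol: a move by -5.4 kcal/mol. Over 47 steps of the class, computed alike, that change has a median of -5.9 kcal/mol; its middle eight tenths run from -7.9 kcal/mol to -5.5 kcal/mol: this step lies over the upper end of that span. In eight of ten or more of these steps the class's median, added to the barrier at B3LYP/def2-SVP, gave the barrier at B3LYP-D3(BJ)/def2-SVP to within 2.0 kcal/mol: on a next step of the class computed alike allow for that much. On this step itself 17.4 kcal/mol with the median added gives 11.5 kcal/mol, 0.5 kcal/mol from the 12.0 kcal/mol at B3LYP-D3(BJ)/def2-SVP: within that allowance. This step's barrier is better taken from ωB97M-V/def2-TZVP, which on the same geometries gives 19.6 kcal/mol.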